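For the step `C[C:9]1=[N:3][C@H:6](C)[CH2:1]1>>C[C:9](/[N:3]=[CH:6]\C)=[CH2:1]`, which bonds change, where does the transition state lie on the path, and how high is the barrier?

Start with the reactant, `C[C:9]1=[N:3][C@H:6](C)[CH2:1]1`. It is a four-membered ring with one carbon-nitrogen double bond in it. C9 carries a methyl group and is double-bonded to N3. C6, the other neighbour of N3, carries a methyl group and a hydrogen and is drawn as a stereocentre. C1 is a methylene group that links C6 to C9 and so closes the ring. The product, `C[C:9](/[N:3]=[CH:6]\C)=[CH2:1]`, is an open chain: the methyl groups stay on C9 and C6, N3 stands between these two carbons, and C1 is a terminal methylene group on C9.

Comparing the two drawings, C1-C6 breaks. C1-C9 rises to a double bond, N3-C6 rises to a double bond, and C9-N3 drops to a single bond. As drawn, from left to right, this step is a four-electron ring opening of a 1-azetine.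

The drawings leave three matters open: how the energy runs along the path, where the transition state stands, and how the bond changes are spread over the path. For the numbers, the level is B3LYP-D3(BJ)/def2-SVP in the gas phase and the energies are given in electronic energy, unless something else is named; a barrier is counted from the minimum at the reactant end of the path. In addition, the bond orders are of Wiberg's kind, in the IAO basis and the charges are IAO charges.

Now look at C1-C6 on the path. 5% into the stretch of the path in which the bonds change, the electronic energy at B3LYP-D3(BJ)/def2-SVP in the gas phase stands at 17.6 kcal/mol above the minimum at the reactant end of the path; C1-C6 is 1.79 Å long (bond order 0.91).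

Where does the transition state lie? The transition state lies at 44% of the stretch of the path in which the bonds change. Judged by how far the bond changes have come, the transition state is central.

How high does the saddle point stand? The calculation finds a barrier in electronic energy above the minimum at the reactant end of the path at B3LYP-D3(BJ)/def2-SVP in the gas phase that comes to 39.3 kcal/mol. Beside it stands a barrier in electronic energy above the minimum at the reactant end of the path at ωB97M-V/def2-TZVP//B3LYP-D3(BJ)/def2-SVP in the gas phase that comes to 42.8 kcal/mol.

In how many stages do the bonds change? Along the path the bonds change in one stage.

At what point of the stretch has C1-C6 come to the middle of its change? C1-C6 is half changed at 46% of the stretch of the path in which the bonds change.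

At the next point of the path, look again at C1-C6. 77% into the stretch of the path in which the bonds change, the electronic energy at B3LYP-D3(BJ)/def2-SVP in the gas phase stands at 24.4 kcal/mol above the minimum at the reactant end of the path; C1-C6 is 2.45 Å long (bond order 0.17). At 77% of that stretch the path is not yet at its end: the energy there lies 27.9 kcal/mol above the minimum at the product end of the path. The step comes with a -3.5 kcal/mol reaction energy in electronic energy between the minima at the two ends of the path at B3LYP-D3(BJ)/def2-SVP in the gas phase.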